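A forecaster was handed the structures of the reactants and the product, the bonds that change, the level and the medium. It saw no energy, no length and no bond order from the calculation.

The step is `COc1ncccc1-c1ccccc1/[CH:5]=[N:3]/c1ccc(F)cc1.C/[CH:2]=[CH:10]/[N:9]1CCC[C@H]1[C:1](=O)[OH:4]>>COc1ncccc1-c1ccccc1[C@H:5]([NH:3]c1ccc(F)cc1)[C@H:2](C)/[CH:10]=[N+:9]1\CCC[C@H]1[C:1](=O)[O-:4]`. In kind, the step is an addition of a proline enamine to an imine.

In the substrate, C5 carries an aryl group and is double bonded to N3, which carries a fluorophenyl ring. In the propanal proline enamine, C2 bears a methyl group and is double bonded to C10, and C10 is bonded to the ring nitrogen N9. The carboxylic acid on that ring holds H4 on O4. In the product, N3 carries the former H4, C5-N3 and C2-C10 have dropped to single bonds, N9 is double bonded to C10 with a positive charge, and O4 belongs to a carboxylate with a negative charge. Two bonds form, C5-C2 and N3-H4, and H4-O4 breaks.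

The forecaster pictured the acid handing H4 to N3 during the attack of C2 on C5. The forecaster thought the enamine a strong donor, with N9 pushing electron density to C2. It judged the imine only moderately electrophilic. The forecaster argued that charge would develop and that the carboxylate would stay close to the iminium. It concluded that the strong donor should keep the barrier down and that the developing charge should keep it from being negligible.

For the proton, the forecaster reasoned that N3 would gain electron density as C2 closed on C5. It thought N3 would then be much more basic than the carboxylate oxygen. It expected N3 to pull the proton over because an unsupported anion would otherwise form. The transition state was expected to have the proton somewhat past the midpoint, with H4-O4 clearly stretched and N3-H4 short.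

For the energies, the zero is the complex of the two partners, the scale gas-phase electronic energy, where nothing else is named. Geometries and energies come from OrbMol v2, a neural network potential.

For this step, the calculation gives a barrier of 14.6 kcal/mol. The blind forecast of 11.0 kcal/mol for the barrier lies 3.6 kcal/mol under the calculated value. Next comes a reaction energy that comes to -1.2 kcal/mol between the minima at the two ends of the path. Only one starting conformer was followed.

Now the geometry, with the carbon-carbon bond in view. The optimised structures have C5-C2 at 2.27 Å at the transition state and C5-C2 at 1.58 Å at the product end of the path. The Wiberg bond orders come from GFN2-xTB. On that measure the new bond stands as C5-C2 with a bond order of 0.29 at the transition state. The enamine part shows C10-C2 with a bond order of 1.42 and N9-C10 with a bond order of 1.39. The imine and the acid show C5-N3 with a bond order of 1.36 and O4-C1 with a bond order of 1.42.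

That leaves the proton H4, with N3-H4 with a bond order of 0.81 and H4-O4 with a bond order of 0.08. On its nitrogen side the distances are N3-H4 at 1.02 Å at the product end of the path and N3-H4 at 1.04 Å at the transition state. The forecast of 1.20 Å for N3-H4 is 0.16 Å longer than the calculated value. On its oxygen side the distances are H4-O4 at 0.98 Å at the reactant end of the path and H4-O4 at 1.67 Å at the transition state. The forecast of 1.30 Å for H4-O4 is 0.37 Å shorter than the calculated value. The potential's training target was ωB97M-V/def2-TZVPD, which it reproduces approximately. A fit to DFT on like steps lowered the energy of the saddle point by three tenths of a kcal/mol.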